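Look at what has to be made and broken in `C[C:8]1=[C:4](c2cccc(Cl)c2)[CH2:3]S[CH2:9]1>>C[c:8]1[c:4](-c2cccc(Cl)c2)[cH:3]s[cH:9]1.[H][H]`: H3-H9 forms, while H3-C3 and C9-H9 break. So two bonds break, one forms, and the new molecule leaves carrying both hydrogens.

Where do those hydrogens sit? Read the drawing and you find H3 on C3 and H9 on C9. Those two carbons are the ring atoms bonded to sulfur, and the ring is closed by C4 and C8, so it has five members. C4 carries the chlorophenyl group, C8 carries the methyl group, and the double bond of the reactant joins these two carbons.

Now look at the product side. There, C3-C4 and C8-C9 gain double-bond character, and C4-C8 drops to a single bond.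

As drawn, from left to right, this step is a loss of dihydrogen from a five-membered ring (a 1,4-elimination across the ring).

Where does the geometry come from? The saddle point and the minima on both sides were optimised at B3LYP-D3(BJ)/def2-SVP, and each of the other levels you will meet is a single-point calculation on those structures. So here is your question for today: how high is this barrier at each level, how far does the number differ from level to level, and in which direction?

Before we touch any energy, fix the convention: here the level is B3LYP-D3(BJ)/def2-SVP in the gas phase, energies are told in electronic energy and a barrier is measured from the reactant at its lowest located minimum, save where something else is named.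

Let us take the shifts before the barriers. Start with the three levels that share a functional and differ in basis set. With the opening basis set of the three, set against B3LYP-D3(BJ)/def2-SVP, M06-2X/6-31G(d)//B3LYP-D3(BJ)/def2-SVP raises the barrier, counted from the reactant at its lowest located minimum, by 7.4 kcal/mol; both barriers are in electronic energy in the gas phase. Take the next basis set and set against B3LYP-D3(BJ)/def2-SVP, M06-2X/6-311+G(d,p)//B3LYP-D3(BJ)/def2-SVP raises the barrier, counted from the reactant at its lowest located minimum, by 5.8 kcal/mol; both barriers are in electronic energy in the gas phase. For the third of them, set against B3LYP-D3(BJ)/def2-SVP, M06-2X/def2-TZVP//B3LYP-D3(BJ)/def2-SVP raises the barrier, counted from the reactant at its lowest located minimum, by 4.3 kcal/mol; both barriers are in electronic energy in the gas phase.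

Now change the functional. Keeping the basis set of the second level, set against B3LYP-D3(BJ)/def2-SVP, ωB97X-D/6-311+G(d,p)//B3LYP-D3(BJ)/def2-SVP raises the barrier, counted from the reactant at its lowest located minimum, by 6.5 kcal/mol; both barriers are in electronic energy in the gas phase. The remaining level pairs yet another functional with the basis set of the third, and here set against B3LYP-D3(BJ)/def2-SVP, ωB97M-V/def2-TZVP//B3LYP-D3(BJ)/def2-SVP raises the barrier, counted from the reactant at its lowest located minimum, by 3.4 kcal/mol; both barriers are in electronic energy in the gas phase.

So what are the barriers themselves? The geometry's own level gives a 59.5 kcal/mol barrier at B3LYP-D3(BJ)/def2-SVP in the gas phase, in electronic energy, above the reactant at its lowest located minimum. Keep the same order of levels, and the calculation has a 66.9 kcal/mol barrier at M06-2X/6-31G(d)//B3LYP-D3(BJ)/def2-SVP in the gas phase, in electronic energy, above the reactant at its lowest located minimum. Next comes a 65.3 kcal/mol barrier at M06-2X/6-311+G(d,p)//B3LYP-D3(BJ)/def2-SVP in the gas phase, in electronic energy, above the reactant at its lowest located minimum. The third basis set brings a 63.8 kcal/mol barrier at M06-2X/def2-TZVP//B3LYP-D3(BJ)/def2-SVP in the gas phase, in electronic energy, above the reactant at its lowest located minimum. With the change of functional you have a 66.0 kcal/mol barrier at ωB97X-D/6-311+G(d,p)//B3LYP-D3(BJ)/def2-SVP in the gas phase, in electronic energy, above the reactant at its lowest located minimum. The remaining level closes the series with a 62.9 kcal/mol barrier at ωB97M-V/def2-TZVP//B3LYP-D3(BJ)/def2-SVP in the gas phase, in electronic energy, above the reactant at its lowest located minimum.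

And what about the two ends of the step? Walk the same levels once more. The geometry's own level gives a 16.2 kcal/mol reaction energy at B3LYP-D3(BJ)/def2-SVP in the gas phase, in electronic energy, between the separate, relaxed molecules of the two sides. Then you meet a 20.0 kcal/mol reaction energy at M06-2X/6-31G(d)//B3LYP-D3(BJ)/def2-SVP in the gas phase, in electronic energy, between the separate, relaxed molecules of the two sides. Next stands a 17.9 kcal/mol reaction energy at M06-2X/6-311+G(d,p)//B3LYP-D3(BJ)/def2-SVP in the gas phase, in electronic energy, between the separate, relaxed molecules of the two sides. The third basis set brings a 14.9 kcal/mol reaction energy at M06-2X/def2-TZVP//B3LYP-D3(BJ)/def2-SVP in the gas phase, in electronic energy, between the separate, relaxed molecules of the two sides. With the change of functional you have a 20.1 kcal/mol reaction energy at ωB97X-D/6-311+G(d,p)//B3LYP-D3(BJ)/def2-SVP in the gas phase, in electronic energy, between the separate, relaxed molecules of the two sides. The series closes with a 16.6 kcal/mol reaction energy at ωB97M-V/def2-TZVP//B3LYP-D3(BJ)/def2-SVP in the gas phase, in electronic energy, between the separate, relaxed molecules of the two sides.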